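At the reactant end nothing has changed yet, and two molecules stand side by side: formaldehyde, `[O:5]=[CH2:8]`, and the unsaturated imine `[H]/N=[CH:3]\[C:2](CC)=[CH2:7]`. In the imine, C3 is the imine carbon. It is bonded to C2, which carries the ethyl group and is doubly bonded to the methylene end C7. H7 is one of the hydrogens on C7. In formaldehyde, O5 is doubly bonded to C8.

The products are `[H]/N=[CH:3]\[O:5][CH3:8]` and `CC[C:2]#[CH:7]`. Reading one side against the other gives the list of changes. C3-O5 forms and C8-H7 forms. C2-C3 breaks and C7-H7 breaks. In the drawn structures the link between C2 and C7 goes from double to triple, and the link between C8 and O5 goes from double to single. The six atoms C3, O5, C8, H7, C7 and C2 make up the ring of reacting atoms at the transition state.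

That leaves several things open. Do the heavy-atom bonds and the hydrogen shift change in one go, or one after the other? Where on the path does the transition state lie? How high is the climb?

Two conventions are needed for the walk along the path. On the bonds, bond orders are Wiberg bond orders in the IAO basis and charges are IAO charges. On the energies, what follows is electronic energy at B3LYP-D3(BJ)/def2-SVP in the gas phase wherever nothing else is named, with each barrier counted from the complex of the two partners.

The place to look to begin with is the contact of O5 with C3, and where H7 stands between C7 and C8. In the calculation, 26% into the stretch of the path in which the bonds change, the electronic energy at B3LYP-D3(BJ)/def2-SVP in the gas phase stands at 52.0 kcal/mol above the complex of the two partners; C8-H7 is 1.97 Å long (bond order 0.05), C3-O5 is 1.75 Å long (0.32), C7-H7 is 1.10 Å long (0.91), C2-C3 is 1.66 Å long (0.87).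

Is there a resting place further on, or a single hump? According to the computed path, the path has a single stage. As for the sequence of oxygen attack and hydrogen shift, along the path C3-O5 changes before C8-H7, and along the path C3-O5 changes before C7-H7.

Next comes the top. On its location, the transition state lies at 62% of the stretch of the path in which the bonds change. The two bonds to H7 are worth a look there: at the transition state, C7-H7 and C8-H7 are about equally far along.

How high is that top? The geometry's own level yields an 80.6 kcal/mol barrier in electronic energy above the complex of the two partners at B3LYP-D3(BJ)/def2-SVP in the gas phase. A second energy on the same geometry comes out as an 86.6 kcal/mol barrier in electronic energy above the complex of the two partners at ωB97M-V/def2-TZVP//B3LYP-D3(BJ)/def2-SVP in the gas phase.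

What remains is the product end. The things to check there are whether the former H7 now belongs to C8, and how things stand between C2 and C3, the two atoms that end up in different molecules. In the computed structures, 98% into the stretch of the path in which the bonds change, the electronic energy at B3LYP-D3(BJ)/def2-SVP in the gas phase stands at 48.8 kcal/mol above the complex of the two partners; C8-H7 is 1.12 Å long (bond order 0.88), C3-O5 is 1.37 Å long (1.04), C7-H7 is 1.83 Å long (0.06), C2-C3 is 2.35 Å long (0.07).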